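An oxygen anion, a primary bromide: the forecaster thought at once of a direct displacement at carbon. I retell its reasoning before I look at anything computed. The forecaster reasoned that the small alkoxide would be a potent nucleophile in a polar aprotic medium. It reasoned that bromide should leave readily. The forecaster judged that the methyl group on the reacting carbon would add only a slight obstacle. The forecaster assumed a step that would release much energy, an anion and a bromide going to a neutral ether and a free halide ion. From that it inferred a saddle point that should lie before the midpoint of the bonding change. The breaking bond was expected to be only moderately stretched there, and the forming bond was expected to be still long. For the barrier the forecaster pictured a climb out of the complex of the two reactants that would be somewhat raised by the ethyl group and the hard oxygen.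

Now I go through it myself. I start with the drawing. Partner A is `C[O-:5]`, which bears O5, and partner B is `C[CH2:8][Br:2]`, which bears Br2 and C8. The whole change is `C[O-:5].C[CH2:8][Br:2]>>C[O:5][CH2:8]C.[Br-:2]`. I read off two bonds. O5-C8 forms. C8-Br2 breaks. The formal negative charge sits on O5 on the left and on Br2 on the right. C8 keeps its methyl group and its two hydrogens throughout. That is all the drawing tells me. I commit to that and move on.

Which way do the electrons go? I look at the frontier orbitals, where the gap from the HOMO of partner B to the LUMO of partner A at B3LYP-D3(BJ)/ma-def2-SVP (with p functions on hydrogen), 8.4 eV, is larger than the gap from the HOMO of partner A to the LUMO of partner B at B3LYP-D3(BJ)/ma-def2-SVP (with p functions on hydrogen), 4.3 eV.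

Next question: where are the atoms at the saddle point? I take the forming bond. The optimised structure has O5-C8 measuring 2.37 Å at the transition state. On this distance, the forecast of 2.05 Å for O5-C8 is 0.32 Å shorter than the calculated value. For scale, the ether ends with O5-C8 measuring 1.42 Å at the product end of the path.

Then the breaking bond. It starts as C8-Br2 measuring 2.00 Å at the reactant end of the path. At the top of the path I find C8-Br2 measuring 2.29 Å at the transition state. The forecast of 2.48 Å for C8-Br2 is 0.19 Å longer than the calculated value.

Distances are one thing, bonding is another. I need a convention: by bond order is meant the Wiberg bond order in the IAO basis, by charge the IAO charge, at B3LYP-D3(BJ)/ma-def2-SVP (with p functions on hydrogen). With that fixed, O5-C8 has made 22% of its change in bond order at the transition state, and C8-Br2 has made 34% of its change in bond order. I also note that on average the two forming and breaking bonds stand at 28% of their change in bond order. Bromine carries a charge of -0.16 e on Br2 at the reactant end of the path and a charge of -0.49 e on Br2 at the transition state. As to where the saddle point lies, the blind forecast that the transition state would be early holds: the saddle point is early.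

How does the path run as a whole? Along the path the bonds change in one stage.

Only the energies are left. I fix the terms once: barriers are counted from the complex of the two partners; the geometries were optimised in that medium too; unless something else is named they are given in electronic energy, in a conductor-like polarizable continuum model of acetonitrile, at ωB97M-V/def2-TZVP//B3LYP-D3(BJ)/ma-def2-SVP (with p functions on hydrogen). The end of the path comes with a reaction energy in electronic energy between the minima at the two ends of the path at ωB97M-V/def2-TZVP//B3LYP-D3(BJ)/ma-def2-SVP (with p functions on hydrogen) in a conductor-like polarizable continuum model of acetonitrile that comes to -55.3 kcal/mol. The climb is what I want now. The calculation gives a barrier in electronic energy above the complex of the two partners at ωB97M-V/def2-TZVP//B3LYP-D3(BJ)/ma-def2-SVP (with p functions on hydrogen) in a conductor-like polarizable continuum model of acetonitrile that comes to 6.5 kcal/mol. For the height of that climb, the blind forecast of 17.5 kcal/mol for the barrier in electronic energy above the complex of the two partners at ωB97M-V/def2-TZVP//B3LYP-D3(BJ)/ma-def2-SVP (with p functions on hydrogen) in a conductor-like polarizable continuum model of acetonitrile lies 11.0 kcal/mol over the calculated value.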